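`O=[N+]([O-])c1cccc(-[c:6]2[n:8][n:1][cH:3][n:10][n:9]2)c1.CO[C:2]#[CH:4]>>CO[C:2]1=[CH:4][C@@:6]2(c3cccc([N+](=O)[O-])c3)[N:8]=[N:1][C@@H:3]1[N:10]=[N:9]2`

`O=[N+]([O-])c1cccc(-[c:6]2[n:8][n:1][cH:3][n:10][n:9]2)c1.C[C:2]#[CH:4]>>C[C:2]1=[CH:4][C@:6]2(c3cccc([N+](=O)[O-])c3)[N:8]=[N:1][C@H:3]1[N:10]=[N:9]2`

The two reactions drawn here belong to one class: read from left to right, each is a Diels-Alder reaction of an azine with an alkyne.

Same azine in both: a six-membered ring of four nitrogens and two carbons, carrying a phenyl ring with a nitro group meta to the link. Labels next. C6 holds the nitrophenyl ring and C3 holds a hydrogen. These two carbons are connected through N8 and N1 on one path and through N9 and N10 on the other. Same terminal alkyne unit too: C4 is the end carbon with its hydrogen, C2 the inner carbon.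

Two bonds form in both members: C6-C4 and C3-C2. Nothing is drawn as breaking. Around them, C4-C2 drops to a double bond, N8-N1 and N9-N10 each rise to a double bond, and C6-N8, C6-N9, N1-C3 and N10-C3 each drop to a single bond.

The one change is the group on C2. The methoxy member has a methoxy group there, attached through its oxygen; the methyl member has a methyl group. Either way the group sits directly on a reacting atom, the carbon that bonds to C3, while C4 keeps only its hydrogen.

Products: both are bridged bicycles with C6 and C3 as bridgeheads, linked by three two-atom bridges, N8-N1, N9-N10 and C4-C2, each drawn double. Every atom of both partners stays in the product.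

The geometries come from B3LYP-D3(BJ)/def2-SVP for both levels; the kind of energy and the medium stay the same throughout: electronic energy, in the gas phase; a barrier means, for both members, the height above the separated molecules; two barriers that lie 1.0 kcal/mol or less apart count as too close to call.

At B3LYP-D3(BJ)/def2-SVP the calculation gives 12.5 kcal/mol for the methoxy member and 14.1 kcal/mol for the methyl member; between the two lies a gap of 1.6 kcal/mol, the methoxy member being the lower.

The methoxy member comes to a barrier of 15.6 kcal/mol at ωB97M-V/def2-TZVP, the methyl member to one of 17.0 kcal/mol, a gap of 1.4 kcal/mol with the methoxy member as the lower.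

The barriers move by +3.1 kcal/mol for the methoxy member and by +2.9 kcal/mol for the methyl member between B3LYP-D3(BJ)/def2-SVP and ωB97M-V/def2-TZVP; the methyl member's barrier less the methoxy member's makes a gap of +1.6 kcal/mol before the change and of +1.4 kcal/mol after, a move of 0.2 kcal/mol.

Over 100 counted pairs, made of 84 reactions of this class, a gap moves by 0.5 kcal/mol in the median where a barrier moves by 4.1 kcal/mol (sizes alone), and by 1.2 kcal/mol or less in eight pairs of ten; the order that is called at B3LYP-D3(BJ)/def2-SVP, in 46 pairs, stands at ωB97M-V/def2-TZVP in 39, is turned round in none and is too close to call in 7; the class's count takes in this pair too.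

Should a further pair of this class come up, the gap at B3LYP-D3(BJ)/def2-SVP carries over to ωB97M-V/def2-TZVP as it is, within 1.2 kcal/mol in eight cases of ten; a barrier by itself moves by 4.1 kcal/mol in the median, at least twice as far as a gap (0.5 kcal/mol); how true either level is lies outside these numbers.

The gap of this pair moves by 0.2 kcal/mol, which lies within the 1.2 kcal/mol that covers eight cases of ten; the methoxy member has the lower barrier at B3LYP-D3(BJ)/def2-SVP and at ωB97M-V/def2-TZVP alike: the order holds.

How often such an estimate holds was counted on some computed cases of the class; for further cases it may hold less often.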